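Exam question: for the step `C[S@@:6](=[O:3])[C:1](C)(Cc1ccco1)[CH3:4]>>C[S:6][OH:3].C[C:1](Cc1ccco1)=[CH2:4]`, name the bonds that change and trace the reaction along its path from the reactant end to the product end.

Answer: the reactant is `C[S@@:6](=[O:3])[C:1](C)([CH3:4])Cc1ccco1`. Its sulfur atom S6 bears a methyl group and the doubly bound oxygen O3, and it is bonded to C1. C1 carries no hydrogen: its four neighbours are S6, a methyl group, C4, and a methylene group that leads to the furan ring. C4 is a methyl carbon, and H4 is one of its three hydrogens. O3 carries no hydrogen in the reactant. The five-membered furan ring is drawn alike on both sides of the arrow. On the product side, the former H4 sits on O3 in `C[S:6][OH:3]`, where S6 keeps its methyl group, and C1 and C4 are the two carbons of the double bond in the alkene `[CH2:4]=[C:1](C)Cc1ccco1`. As drawn, H4-O3 forms, H4-C4 breaks and C1-S6 breaks, C4-C1 rises to a double bond, and S6-O3 drops to a single bond.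

As drawn, from left to right, this step is a sulfoxide syn elimination.

The drawn structures leave open the height of the barrier, the place of the transition state and the order of the bond changes. For all that comes now, unless the sentence names something else, read every energy as electronic energy at B3LYP-D3(BJ)/def2-SVP in the gas phase and every barrier as measured from the minimum at the reactant end of the path. In addition, bond orders are Wiberg bond orders in the IAO basis and charges are IAO charges.

To follow the reaction, look at H4 with its two partners O3 and C4, and at S6 with its partner C1. Once 3% of the stretch of the path in which the bonds change lies behind, the electronic energy at B3LYP-D3(BJ)/def2-SVP in the gas phase has come to 6.6 kcal/mol above the minimum at the reactant end of the path; H4-O3 measures 2.03 Å (bond order 0.05), H4-C4 measures 1.11 Å (0.90), C1-S6 measures 2.03 Å (0.73).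

Where does the transition state lie? The transition state is reached at 57% of the stretch of the path in which the bonds change. The climb to it amounts to a 22.6 kcal/mol barrier at B3LYP-D3(BJ)/def2-SVP in the gas phase, in electronic energy, above the minimum at the reactant end of the path. Beside it stands a 35.4 kcal/mol barrier at ωB97M-V/def2-TZVP//B3LYP-D3(BJ)/def2-SVP in the gas phase, in electronic energy, above the minimum at the reactant end of the path.

How far have the bond changes come at this saddle point? Judged by how far the bond changes have come at the transition state, 51% on average (under 40% early, over 60% late), the transition state is central; the per cent of the stretch says where it lies on the way, which is another measure.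

Do H4-C4 and H4-O3 change together or one after the other? Along the path H4-C4 and H4-O3 change together. And which of these two has come further at the transition state? H4-C4 and H4-O3 are about equally far along at the transition state. Where on the stretch does C1-S6 stand in this respect? C1-S6 is half changed at 54% of the stretch of the path in which the bonds change.

The path runs in one stage.

Beyond the transition state, the same atoms are the ones to look at: H4 with O3 and C4, and S6 with C1. Once 75% of the stretch of the path in which the bonds change lies behind, the electronic energy at B3LYP-D3(BJ)/def2-SVP in the gas phase has come to 13.8 kcal/mol above the minimum at the reactant end of the path; H4-O3 measures 1.00 Å (bond order 0.73), H4-C4 measures 1.72 Å (0.13), C1-S6 measures 2.64 Å (0.12).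

To finish, from the point at 75% of that stretch the energy has 10.1 kcal/mol yet to fall to the minimum at the product end of the path. The calculation gives a reaction energy of 3.7 kcal/mol at B3LYP-D3(BJ)/def2-SVP in the gas phase, in electronic energy, between the minima at the two ends of the path. Oxidised sulfur needs a larger basis than def2-SVP. On the same geometries the more reliable ωB97M-V/def2-TZVP gives this step a reaction energy of +12.4 kcal/mol.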